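`C/[C:4](N)=[N:5]/[C:7](C)=[CH:1]\C`

The ring of atoms in which the bonds change is that of C4, N5, C7 and C1, four atoms at the saddle point of this step: `C/[C:4](N)=[N:5]/[C:7](C)=[CH:1]\C>>C[C:4]1(N)[N:5]=[C:7](C)[CH:1]1C`. A carbon-carbon bond forms, a carbon-nitrogen single bond becomes a double bond, a carbon-carbon double bond becomes a single bond and a carbon-nitrogen double bond becomes a single bond: this step and the other members of its class, steps that start from one molecule, taken from a public data set and computed anew, share this pattern of bonds. For the class it counts which bonds change and which of them share an atom, nothing else in the molecule; no member has more than 10 non-hydrogen atoms.

The reactant is an open chain that runs from C4 through N5 and C7 to C1, with a double bond between C4 and N5, a double bond between C7 and C1, and a single bond between N5 and C7. C4 bears a methyl group and an amino group. C7 bears a methyl group, C1 bears one hydrogen and a methyl group, and N5 bears no group of its own. C4 and C1 are the two ends of the chain and share no bond in the reactant. In this step C4-C1 forms between those ends, C7-C1 drops to a single bond, C7-N5 rises to a double bond, and C4-N5 drops to a single bond. The product is a four-membered ring with its one ring double bond between N5 and C7. C4 is now a saturated carbon that bears its methyl and amino groups beside two ring bonds, and C1 is a saturated carbon that bears its hydrogen and methyl group beside two ring bonds.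

B3LYP-D3(BJ)/def2-SVP, gas phase, for energies, geometries and harmonic frequencies alike; in this class one molecule passes through the saddle point, and both barriers count from the minimum at the reactant end of the path. No vibration is ever at rest; what all of them keep at absolute zero is the zero-point energy, and its change enters the barrier. This step has an electronic barrier of 54.7 kcal/mol; with zero-point energy it stands at 53.6 kcal/mol: a correction of -1.1 kcal/mol. Among 190 steps of this class the correction runs from -1.7 kcal/mol to -0.4 kcal/mol in four cases of five, with -0.9 kcal/mol as its median; the step told here lies inside that range. For a further step of the class: its electronic barrier less 0.9 kcal/mol, margin 0.8 kcal/mol: enough in at least four of five counted steps. On this step the rule predicts 53.8 kcal/mol, the calculation finds 53.6 kcal/mol, 0.2 kcal/mol away, inside the margin.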